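`FC(F)(F)O[c:6]1c[c:9]([O:3][CH2:2][CH:12]=[CH2:8])[cH:10][cH:7][cH:1]1`

Let us begin with what sits where. You have a benzene ring with two oxygen groups on it: a trifluoromethoxy group on C6 and an allyl ether on C9, with one ring carbon between them. O3 joins C9 to the methylene carbon C2, and the chain runs on through C12 to the terminal carbon C8. Next to C9 stands C10, a ring carbon that carries a hydrogen. Here is the step as drawn: `FC(F)(F)O[c:6]1c[c:9]([O:3][CH2:2][CH:12]=[CH2:8])[cH:10][cH:7][cH:1]1>>FC(F)(F)O[C:6]1=C[C:9](=[O:3])[C@H:10]([CH2:8][CH:12]=[CH2:2])[CH:7]=[CH:1]1`

What has to happen to get from the left side to the right? Compare the connections. In the product the allyl chain has left the oxygen and sits on C10, and it is attached by its other end: C8 is now the carbon on the ring, and C2 is the terminal methylene. So C10-C8 forms and O3-C2 breaks, in the same step.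

What becomes of the oxygen? C9-O3 rises to a double bond, which makes a ketone. And inside the chain? C2-C12 rises to a double bond and C12-C8 drops to a single bond.

Now walk around the ring. C10 holds its hydrogen and the allyl chain, and C10-C9 and C10-C7 drop to single bonds. C7-C1 rises to a double bond and C1-C6 drops to a single bond. The six-membered carbon ring stays, but it is no longer a benzene ring: you are looking at a cyclohexadienone, with the trifluoromethoxy group still on C6.

Which atoms take part in the ring at the saddle point? C9, O3, C2, C12, C8 and C10 form a six-membered chair, and C10-C7, C7-C1 and C1-C6 lie outside that ring.

How high is this step?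

Each number in a solvent rests on single points at the gas-phase geometries, in electronic energy at B3LYP-D3(BJ)/def2-SVP, and is set against the gas phase; the barrier is counted from the minimum at the reactant end of the path; up to 0.5 kcal/mol counts as about the same.

The calculation gives this step a barrier of 34.1 kcal/mol in the gas phase.

In acetonitrile the conductor-like model lowers the barrier by 1.9 kcal/mol and SMD lowers it by 1.5 kcal/mol.

In toluene the conductor-like model lowers the barrier by 1.0 kcal/mol and SMD lowers it by 0.7 kcal/mol.

Acetonitrile leaves the barrier 0.9 kcal/mol below where toluene leaves it, both in the conductor-like model.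

The charges are IAO charges.

The labelled atoms, as drawn, are O3, C2, C12 and C8 of the allyl ether and C9, C10, C7, C1 and C6 of the ring, and the bonds that change at them are C10-C8, O3-C2, C9-O3, C2-C12, C12-C8, C10-C9, C10-C7, C7-C1 and C1-C6.

The labelled atoms bear 0.20 e more charge, whatever its sign, at the transition state than at the reactant end of the path.

Of every 100 steps computed alike whose labelled atoms bear over 0.10 e more charge, signs aside, at the transition state, acetonitrile in the conductor-like model lowers the barrier in 71, leaves it about the same in 20 and raises it in 9: this step is one of the 71 with the lower barrier; in SMD acetonitrile lowers this step's barrier.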